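In `Cc1c[o+][c-:3][n:9]1[C:7]#N>>Cc1co[c:3]([C:7]#N)[n:9]1`, a cyano group sits on the ring nitrogen N9, and the ring carbon C3 next to N9 carries a negative formal charge and no hydrogen. The steps of one class all share one pattern of changing bonds between the same elements; in this step a carbon-carbon bond forms and a carbon-nitrogen bond breaks; the members are steps that start from one molecule, taken from a public data set and computed anew. Membership goes by the changing bonds and by which of them share an atom, not by what else the molecule bears; the largest member has 10 non-hydrogen atoms.

What is the reactant? It is a single five-membered ring of three carbons, one oxygen and one nitrogen, and it bears two groups: the cyano group on N9 and a methyl group on the other ring carbon bonded to N9. The ring oxygen carries a positive formal charge and is bonded to C3, so the two formal charges stand on neighbouring ring atoms and the molecule as a whole is neutral. The remaining ring carbon bears one hydrogen and lies between the ring oxygen and the carbon with the methyl group.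

Which bonds change? C7 is the carbon of the cyano group, and both changes as drawn take place at this atom: N9-C7 breaks and C3-C7 forms. C3 and N9 are directly bonded to each other in the reactant, and at the saddle point C3, N9 and C7 form a ring of three atoms.

What is new in the product? C3, between the ring oxygen and N9, now bears the cyano group through the new C3-C7 bond. N9 bears no group beyond its two ring neighbours, and `Cc1coc(C#N)n1` carries no formal charge.

One level throughout, B3LYP-D3(BJ)/def2-SVP, geometries and harmonic frequencies included; 298.15 K, an ideal gas at 1 atm; in this class one molecule passes through the saddle point; each barrier is taken from the minimum at the reactant end of the path. A free energy of activation holds more than the electronic barrier: the changes in zero-point energy and thermal enthalpy, and the entropy change times minus the temperature. The electronic barrier of this step, 42.3 kcal/mol, becomes 41.2 kcal/mol in free energy: the correction amounts to -1.1 kcal/mol. The class is counted over 135 steps: their median correction is -1.6 kcal/mol, and four in five of them fall between -3.1 kcal/mol and -0.2 kcal/mol; the step told here lies inside that range. Taking 1.6 kcal/mol off the electronic barrier of each of these steps gave the one in free energy to within 1.5 kcal/mol in at least four cases in five: the margin to keep. Tried on this step: 42.3 kcal/mol with 1.6 kcal/mol taken off comes to 40.7 kcal/mol; the calculation gives 41.2 kcal/mol: 0.5 kcal/mol off, inside the margin.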